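`c1ccc([N-:5][N+:3]#[CH:2])cc1.COC(=O)OC[C:4]#[CH:7]>>COC(=O)OC[c:4]1[cH:2][n:3][n:5](-c2ccccc2)[cH:7]1`

`Cl[C:2]#[N+:3][N-:5]c1ccccc1.COC(=O)OC[C:4]#[CH:7]>>COC(=O)OC[c:4]1[c:2](Cl)[n:3][n:5](-c2ccccc2)[cH:7]1`

Taken from left to right as drawn, the one reaction is a 1,3-dipolar cycloaddition of a nitrile imine to an alkyne and so is the other.

The two reactions differ at one position: C2 bears a hydrogen atom in the hydrogen member and a chlorine atom in the chloro member. On the left-hand side of each stand two molecules. One is the nitrile imine, in which C2 is triply bonded to N3, N3 carries a formal positive charge and is joined to N5, and N5 carries a formal negative charge and a phenyl ring. The other is the alkyne, with a triple bond between C4 and C7; C7 is the terminal carbon with its hydrogen, and C4 bears a methylene carbon that leads through oxygen to a methyl carbonate group. The right-hand side of each holds one molecule, with a five-membered ring of the atoms C2, N3, N5, C7 and C4. In both members two bonds are new, C2-C4 and N5-C7. The triple bonds between C2 and N3 and between C4 and C7 are gone, although each of these atom pairs remains bonded within the ring, and the formal charges on N3 and N5 are gone as well. The changed group sits directly on an atom whose bonds change, on both sides: on the left on C2, the end of the nitrile imine's triple bond; on the right on C2, the ring carbon between N3 and C4, which is an end of the new bond C2-C4.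

A difference of 1.0 kcal/mol or less is too close to call; above that, the lower reaction energy is the more negative or less positive one; the level B3LYP-D3(BJ)/def2-SVP and electronic energy are common to the four reaction energies; in the solvent model no structure is relaxed again: reactants and products stand as optimised in the gas phase; for both members the reaction energy is taken between the separate, relaxed molecules of the two sides, right-hand side less left-hand side.

In the gas phase the reaction energy of the hydrogen member is -112.1 kcal/mol and that of the chloro member -118.2 kcal/mol, so that the chloro member lies 6.1 kcal/mol lower.

The reaction energies in a conductor-like polarizable continuum model of toluene are -110.3 kcal/mol (the hydrogen member) and -116.8 kcal/mol (the chloro member); the difference comes to 6.5 kcal/mol, and the lower value belongs to the chloro member.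

The difference, the chloro member's reaction energy less the hydrogen member's, is what a formal exchange would cost or give: the chloro member's reaction forwards together with the hydrogen member's backwards.

Between the gas phase and the conductor-like model of toluene the shifts in reaction energy are +1.8 kcal/mol for the hydrogen member, +1.4 kcal/mol for the chloro member; that takes the difference from -6.1 kcal/mol to -6.5 kcal/mol: a change of 0.4 kcal/mol.

From 136 reactions of this class 114 pairs were formed and counted: this change of medium shifts a reaction energy by 0.8 kcal/mol and the difference within a pair by 0.3 kcal/mol, median sizes; in eight pairs out of ten the difference changes by at most 0.7 kcal/mol; 87 pairs can be ranked in the gas phase, and in the conductor-like model of toluene the ranking is unchanged in 83, reversed in none and lost, as too close, in 4; this pair is part of that count.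

For one more pair from the class, take the difference as it stands in the gas phase and use that value in the conductor-like model of toluene: eight pairs out of ten stay within 0.7 kcal/mol; the ranking is kept in 83 of 87 ranked pairs; for a single reaction energy the median shift is 0.8 kcal/mol, two times the difference's 0.3 kcal/mol or more; the accuracy of the continuum model is not what these counts test.

Held against that rule, this pair's difference changes by 0.4 kcal/mol, within the rule's 0.7 kcal/mol; the ranking is the same both times: the chloro member lies lower in the gas phase and in the conductor-like model of toluene.

How often such an estimate holds was counted on some computed cases of the class; for further cases it may hold less often.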